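`CC(=O)O/[CH:2]=[CH:8]/[CH2:1][O:9][C:5](N(C)C)=[CH2:3]`

Before any energy is quoted, what has to happen to the bonds? C3-C2 forms and O9-C1 breaks. The other four changes can be read from the drawn structures as well. C5-O9 rises to a double bond. C1-C8 rises to a double bond. C3-C5 drops to a single bond. C8-C2 drops to a single bond.

The starting molecule is `CC(=O)O/[CH:2]=[CH:8]/[CH2:1][O:9][C:5](N(C)C)=[CH2:3]`. In it O9 links the methylene carbon C1 to C5, and C5 carries the dimethylamino group and the terminal methylene C3. C2, at the other end of the allyl unit, carries the acetoxy group. The product is `CC(=O)O[C@@H:2]([CH2:3][C:5](N(C)C)=[O:9])[CH:8]=[CH2:1]`. Here C5 and O9 make up the carbonyl of a dimethylamide group, C2 has become a stereocentre bonded to C3, and C8 and C1 are a vinyl group. The six labelled atoms are C3, C5, O9, C1, C8 and C2. At the saddle point the reacting atoms form a ring of six atoms, in a boat shape. That saddle point and the minima on both sides of it were optimised at B3LYP-D3(BJ)/def2-SVP in the gas phase; each further level is a single point on those structures.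

What must be fixed before a barrier can be read at all? The convention: energies are given in electronic energy at B3LYP-D3(BJ)/def2-SVP in the gas phase, unless something else is named, and a barrier is counted from the reactant at its lowest located minimum. How high is the barrier at the level of the geometries, and what does each of the three further levels make of it? Level by level, with the saddle point and the minima on both sides kept as optimised at B3LYP-D3(BJ)/def2-SVP, the barrier in electronic energy above the reactant at its lowest located minimum in the gas phase comes to 19.9 kcal/mol at B3LYP-D3(BJ)/def2-SVP, 25.6 kcal/mol at B3LYP/def2-SVP, 22.7 kcal/mol at PBE0-D3(BJ)/def2-SVP and 22.9 kcal/mol at PBE0-D3(BJ)/def2-TZVP.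

A barrier says nothing about where the step ends, so what separates the two sides? At the level of the geometries the calculation finds a reaction energy of -34.6 kcal/mol in electronic energy between the separate, relaxed molecules of the two sides at B3LYP-D3(BJ)/def2-SVP in the gas phase. With the dispersion correction left out of the name, the single points yield a reaction energy of -29.8 kcal/mol in electronic energy between the separate, relaxed molecules of the two sides at B3LYP/def2-SVP//B3LYP-D3(BJ)/def2-SVP in the gas phase. The third level in the series has a reaction energy of -34.9 kcal/mol in electronic energy between the separate, relaxed molecules of the two sides at PBE0-D3(BJ)/def2-SVP//B3LYP-D3(BJ)/def2-SVP in the gas phase. The fourth level comes out with a reaction energy of -33.3 kcal/mol in electronic energy between the separate, relaxed molecules of the two sides at PBE0-D3(BJ)/def2-TZVP//B3LYP-D3(BJ)/def2-SVP in the gas phase.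

How far, then, does each level stand from the geometries' own level for this one saddle point? Taking the levels in the same order, in electronic energy in the gas phase, the change from B3LYP-D3(BJ)/def2-SVP to B3LYP/def2-SVP//B3LYP-D3(BJ)/def2-SVP raises the barrier, counted from the reactant at its lowest located minimum, by 5.7 kcal/mol. For the next level, in electronic energy in the gas phase, the change from B3LYP-D3(BJ)/def2-SVP to PBE0-D3(BJ)/def2-SVP//B3LYP-D3(BJ)/def2-SVP raises the barrier, counted from the reactant at its lowest located minimum, by 2.9 kcal/mol. For the remaining one, in electronic energy in the gas phase, the change from B3LYP-D3(BJ)/def2-SVP to PBE0-D3(BJ)/def2-TZVP//B3LYP-D3(BJ)/def2-SVP raises the barrier, counted from the reactant at its lowest located minimum, by 3.1 kcal/mol.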